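The groups on and next to the reacting atoms can be read from the step as drawn: `C[C:9](/[CH:3]=[C:2](/C(F)F)[CH:4]=[CH2:7])=[C:8]=O>>C[C:9]1=[CH:3][C:2](C(F)F)=[CH:4][CH2:7][C:8]1=O`. The step drawn here, read from left to right, is a six-electron ring closure of a dienylketene to a cyclohexa-2,4-dienone.

The reactant `[CH2:7]=[CH:4]/[C:2](=[CH:3]\[C:9](C)=[C:8]=O)C(F)F` is an open chain with a ketene at one end and a methylene end at the other. In it, C8 bears the oxygen and is doubly bonded to C9. C9 carries a methyl group and is singly bonded to C3. C3 bears one hydrogen and is doubly bonded to C2. C2 carries a difluoromethyl group and is singly bonded to C4, which bears one hydrogen. C7, with its two hydrogens, is doubly bonded to C4.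

The product `C[C:9]1=[CH:3][C:2](C(F)F)=[CH:4][CH2:7][C:8]1=O` is a six-membered carbon ring with a ketone group in it. The one new connection is C8-C7, which forms between the ketene carbon and the methylene end. No connection between atoms is lost; the drawing moves double bonds along the chain. C8-C9 drops to a single bond, C9-C3 rises to a double bond, C3-C2 drops to a single bond, C2-C4 rises to a double bond, and C4-C7 drops to a single bond. On the product side, C8 is the ketone carbon, bonded to C9 and C7, and C7 is a ring methylene.

Reaction energies are differences between the reactant and the product, each at its lowest located minimum; electronic energies in the gas phase are used throughout; only the level of the energy changes: the geometries are those of B3LYP-D3(BJ)/def2-SVP. At M06-2X/def2-TZVP this step's reaction energy is -30.0 kcal/mol; at ωB97M-V/def2-TZVP it is -32.4 kcal/mol: the reaction energy shifts by -2.4 kcal/mol. In this class, with 127 steps counted, the shift has a median of -2.3 kcal/mol, eight of ten from -3.1 kcal/mol to -1.8 kcal/mol; this step, one of those counted, lies inside that span. On a further step of the class, its reaction energy at M06-2X/def2-TZVP less 2.3 kcal/mol stands for the one at ωB97M-V/def2-TZVP; the margin is 0.8 kcal/mol, as far as that span reaches from the median; that margin is on the change of level alone. Applied to this step, the rule turns -30.0 kcal/mol into -32.3 kcal/mol (less 2.3 kcal/mol), where ωB97M-V/def2-TZVP gives -32.4 kcal/mol, 0.1 kcal/mol away, inside the margin.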